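`[NH:9]=[NH:4].CN(C)C(=O)[C:5]#[CH:7]`

The bonds to make are H9-C7 and H4-C5, the bonds to break are H9-N9 and N4-H4, and all four change in the same step. The hydrogen source is diimide, `[NH:9]=[NH:4]`: two nitrogen atoms, N9 and N4, joined by a double bond, with H9 on N9 and H4 on N4, and nothing else on the molecule. The partner is `CN(C)C(=O)[C:5]#[CH:7]`. Its carbon-carbon triple bond runs between C5 and C7. C7 is the end of the chain and carries one hydrogen of its own. C5 carries no hydrogen and is bonded to the carbonyl carbon of a dimethylamide group, whose nitrogen holds two methyl groups. So the two ends of the triple bond differ as drawn: one has a hydrogen on it, the other has the amide.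

In that same step C7-C5 drops to a double bond and N9-N4 rises to a triple bond. Two molecules come out. One is dinitrogen, `[N:9]#[N:4]`, made of N9 and N4 and carrying no hydrogen at all. The other is `CN(C)C(=O)[CH:5]=[CH2:7]`. In it, C5 carries the former H4 and the carbonyl carbon, and C7 has become a methylene end that carries the former H9 along with the hydrogen it started with. Both hydrogens from diimide therefore end up on the two carbons of what is now a carbon-carbon double bond. The dimethylamide group stays on C5 throughout. Both methyl groups stay on the amide nitrogen, and the carbonyl oxygen stays on its carbon.

43 reactions that we have computed ourselves make up a card of this reaction's class: each, as drawn, a diimide reduction of an alkyne, each with a path that joins its two ends; all of them pair diimide in its cis form with ethyne or another terminal alkyne. A barrier counts from the separated molecules; all energies are electronic, at ωB97M-V/def2-TZVP//B3LYP-D3(BJ)/def2-SVP in the gas phase. On the card the middle eight tenths of the barriers run from 2.1 kcal/mol to 3.9 kcal/mol, around a median of 3.4 kcal/mol. With each member left out in turn, the median of the others misses its barrier by 0.6 kcal/mol on the mean and comes within two kcal/mol for 95% of them. Left out in its turn, this reaction is given 3.4 kcal/mol. Computed for this reaction itself, the barrier is 2.0 kcal/mol. This barrier lies at the lower edge of the span in which eight of ten of the card's barriers lie. The estimate came out 1.4 kcal/mol too high, a miss larger than the card's mean error of 0.6 kcal/mol. At the saddle point, for H9-C7 the card's middle eight tenths run from 1.67 Å to 1.75 Å, the card's estimate is 1.72 Å, the calculated length 1.72 Å; for H4-C5 the card's middle eight tenths run from 1.72 Å to 1.78 Å, the card's estimate is 1.75 Å, the calculated length 1.78 Å; for H9-N9 the card's middle eight tenths run from 1.11 Å to 1.13 Å, the card's estimate is 1.11 Å, the calculated length 1.11 Å; for N4-H4 the card's middle eight tenths run from 1.10 Å to 1.11 Å, the card's estimate is 1.11 Å, the calculated length 1.10 Å. As judged by how far its bonds have changed, the saddle point is early.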